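`C[N:1]=[N+:9]=[N-:6].Fc1ccccc1[C:4]#[CH:7]>>C[n:1]1[n:9][n:6][c:4](-c2ccccc2F)[cH:7]1`

`C[N:1]=[N+:9]=[N-:6].c1coc([C:4]#[CH:7])n1>>C[n:1]1[n:9][n:6][c:4](-c2ncco2)[cH:7]1`

Read from left to right, both reactions drawn here are of one class: each is a 1,3-dipolar cycloaddition of an azide to an alkyne.

Both reactions start from the same azide, methyl azide: the methyl group sits on N1, N9 is the middle nitrogen of the chain, and N6 is its free end. Both alkynes have a terminal triple bond between C4 and C7, with a hydrogen on C7. In the 2-fluorophenyl member and the oxazol-2-yl member alike, two new bonds form, N1-C7 and N6-C4. No bond breaks in either reaction, and no atom leaves. N1-N9, N9-N6 and C7-C4 remain as the other three bonds of the new ring. The one thing changed is the group on C4, an atom that takes one of the new bonds, so the group sits directly on a reacting atom. In the 2-fluorophenyl member this group is a benzene ring with a fluorine on the ring carbon next to the point of attachment. In the oxazol-2-yl member it is a ring of five atoms holding one oxygen and one nitrogen, joined through the carbon that lies between those two atoms. Each product is a triazole, a ring of five atoms made of N1, N9, N6, C4 and C7. The methyl group stays on N1, the hydrogen on C7, and the changed group on C4.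

The barriers are told at B3LYP-D3(BJ)/def2-SVP, in the gas phase, all of them; both kinds of energy rest on the geometries computed at B3LYP-D3(BJ)/def2-SVP, and the harmonic frequencies are computed there too; at 1.0 kcal/mol or less a gap counts as too close to call; the two barriers have one kind of zero: the separated molecules; a free energy here means 298.15 K and an ideal gas at 1 atm for every molecule; the free energy, unlike the electronic energy, counts that two separate molecules give up free motion to reach one saddle point.

The 2-fluorophenyl member comes to a barrier of 14.9 kcal/mol in electronic energy, the oxazol-2-yl member to one of 13.6 kcal/mol; between the two lies a gap of 1.3 kcal/mol, the oxazol-2-yl member being the lower.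

For the 2-fluorophenyl member the barrier in free energy is 27.3 kcal/mol, for the oxazol-2-yl member it is 25.3 kcal/mol; the oxazol-2-yl member's is the lower by 2.0 kcal/mol.

Going from electronic energy to free energy, the barrier of the 2-fluorophenyl member moves by +12.4 kcal/mol, that of the oxazol-2-yl member by +11.7 kcal/mol; the gap, the oxazol-2-yl member's barrier less the 2-fluorophenyl member's, goes from -1.3 kcal/mol to -2.0 kcal/mol: a move of 0.7 kcal/mol.

Taking the counted pairs of the class together, 420 pairs of 327 reactions, by size, the median move is 12.5 kcal/mol for a barrier and 0.5 kcal/mol for a gap, and eight gaps of ten move by 1.0 kcal/mol or less; counted over the 226 pairs whose gap is called in electronic energy: the same order in free energy in 165, the other order in 3, too close to call in 58; this pair is one of those counted.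

If a further pair of this class is in question, the gap in free energy is estimated as the gap in electronic energy, plus or minus 1.0 kcal/mol in eight cases of ten; the barriers themselves move at least twice as far: 12.5 kcal/mol in the median against 0.5 kcal/mol; none of these numbers says how accurate the harmonic treatment is.

Here the gap moves by 0.7 kcal/mol and so lies within the 1.0 kcal/mol that eight of ten keep; the order of the two holds, with the oxazol-2-yl member the lower in electronic energy as in free energy.

How often such an estimate holds was counted on some computed cases of the class; for further cases it may hold less often.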